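Student: Which bonds change in this carbonyl oxide, and how high is the barrier of the step?

Tutor: Look first at what sits around the reacting atoms in the reaction as drawn: `CCC/[C:3]([CH2:5]CC)=[O+:2]/[O-:6]>>CCC/[C:3](=[CH:5]\CC)[O:2][OH:6]`. C3 carries two propyl chains, and C5, the methylene carbon of one of them, bears H5 and an ethyl group. C3 is also double-bonded to O2, which has a positive formal charge, and O2 is singly bonded to O6, which has a negative formal charge. The step drawn here, read from left to right, is a 1,4-shift of a hydrogen from the syn alkyl group of a carbonyl oxide to its end oxygen. H5-C5 breaks and H5-O6 forms, in the same step. C3-O2 drops to a single bond and C5-C3 rises to a double bond. In the product, `CC/[CH:5]=[C:3](\CCC)[O:2][OH:6]`, O2 and O6 form a hydroperoxide group on C3, C5 bears one hydrogen beside its ethyl group, and the two formal charges are gone.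

In this class one molecule passes through the saddle point; its barriers here are measured from the reactant at its lowest located minimum, at B3LYP-D3(BJ)/def2-SVP, on that level's own geometries and harmonic frequencies, the gas ideal at 1 atm, 298.15 K. To the electronic barrier are added the changes in zero-point energy and thermal enthalpy and the entropy term, which is minus the temperature times the change in entropy. For this step the calculation gives 15.8 kcal/mol in electronic energy and 13.0 kcal/mol in free energy: its correction is -2.8 kcal/mol. The class is counted over 52 steps: their median correction is -2.5 kcal/mol, and four in five of them fall between -3.5 kcal/mol and -2.1 kcal/mol; the step told here lies inside that range. With 2.5 kcal/mol taken off, the electronic barrier met the barrier in free energy within 1.0 kcal/mol in at least four of five counted steps; the same serves for a further step of the class. 15.8 kcal/mol less 2.5 kcal/mol leaves 13.3 kcal/mol; computed: 13.0 kcal/mol; the gap, 0.3 kcal/mol, lies inside the margin.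

How often such an estimate holds was counted on some computed cases of the class; for further cases it may hold less often.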